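Start with the groups, and read them off the reaction as drawn: `C[CH:3]=[C:2]=O.CC=[C:8]=[O:7]>>C/C=[C:8]1/[C@H:3](C)[C:2](=O)[O:7]1`. What sits on the reacting atoms? On the left you have two copies of one molecule, methylketene, and the labels tell them apart. In one copy, C3 carries a methyl group and a hydrogen; it is double-bonded to C2, which is double-bonded in turn to an oxygen that bears no label. In the other copy the skeleton is the same, but the labels stand elsewhere. There C8 is the central carbon, double-bonded to O7 on one side and to an unlabelled carbon on the other, and that unlabelled carbon carries the methyl group and a hydrogen.

What does each copy bring to the reaction? One brings its two chain carbons and keeps its oxygen out of the action. The other brings its central carbon and its oxygen, and its methyl-bearing carbon stays on the sidelines.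

Now look at the right-hand side. What has become of those atoms? The product as drawn holds a four-membered ring of three carbons and one oxygen. Walk round it with me: C3 is bonded to C8, C8 to O7, O7 to C2, and C2 to C3. The groups are easy to place. C3 still bears its methyl group and hydrogen, and the drawing marks it as a stereocentre. C2 bears the unlabelled oxygen as a carbonyl group outside the ring, which makes the ring a lactone. C8 bears an ethylidene group, also outside the ring. How many new bonds does the ring need? Two, C3-C8 and C2-O7, and each of them joins one copy to the other. The double bond from C2 to its oxygen and the double bond from C8 to the ethylidene carbon come through as they were drawn on the left.

No structure was relaxed in a solvent: each number there rests on single points at the gas-phase geometries and is set against the gas phase; energies are electronic, at B3LYP-D3(BJ)/def2-SVP, the barrier counted from the complex of the two partners; 0.5 kcal/mol or less counts as about the same. The calculation gives this step a barrier of 20.4 kcal/mol in the gas phase. For acetonitrile, the conductor-like model lowers the barrier by 6.8 kcal/mol; SMD lowers it by 7.0 kcal/mol. For toluene, the conductor-like model lowers the barrier by 3.6 kcal/mol; SMD lowers it by 3.2 kcal/mol. Acetonitrile leaves the barrier 3.2 kcal/mol below where toluene leaves it, both in the conductor-like model. Charges are IAO charges. The labelled atoms are C3 and C2 of one copy and C8 and O7 of the other: C3-C8 forms, C2-O7 forms, C3-C2 drops to a single bond, and C8-O7 drops to a single bond. The labelled atoms bear about as much charge, whatever its sign, at the transition state as at the reactant end of the path. In every 100 steps computed alike whose labelled atoms bear about as much charge, signs aside, at the transition state, acetonitrile in the conductor-like model lowers the barrier in 54, raises it in 13 and leaves it about the same in 33: this step belongs to the 54 with the lower barrier; in SMD acetonitrile lowers this step's barrier.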